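The question is how high the barrier of the step below stands, and how the number moves with the kind of energy and with the starting point of the count.

The structures show which groups sit on the reacting atoms: `FC(F)(F)O[C:7](=[CH2:6])[N-:1][N+:9]#[C:2]c1ccccc1>>FC(F)(F)O[C:7]1=[N:1][N:9]=[C:2](c2ccccc2)[CH2:6]1`. C7 carries the trifluoromethoxy group and is joined by a double bond to C6, a methylene end. C7 is also bonded to N1, which bears the formal negative charge. N1 is joined to N9, which bears the formal positive charge, and N9 is joined by a triple bond to C2, which carries the phenyl group. The two ends of the chain meet: C2-C6 forms. N1-C7 rises to a double bond, C7-C6 drops to a single bond, and C2-N9 goes from triple to double as drawn. The product holds a five-membered ring of three carbons and two nitrogens.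

As drawn, from left to right, this step is a 1,5-electrocyclisation of an N-vinyl nitrile imine.

How high is the saddle point? Which number takes its place when further terms enter the energy? And what happens when the count starts from another minimum?

To fix the terms, what follows is electronic energy at ωB97M-V/def2-TZVP on geometries from B3LYP-D3(BJ)/def2-SVP in the gas phase wherever nothing else is named, with each barrier counted from the reactant at its lowest located minimum. The calculation finds a barrier of 14.2 kcal/mol in electronic energy above the reactant at its lowest located minimum at ωB97M-V/def2-TZVP//B3LYP-D3(BJ)/def2-SVP in the gas phase.

Zero-point energy is the vibrational energy that a molecule retains even in its lowest vibrational state. With this term included, the step has a barrier of 13.8 kcal/mol in electronic energy with zero-point energy above the reactant at its lowest located minimum at ωB97M-V/def2-TZVP//B3LYP-D3(BJ)/def2-SVP in the gas phase. For the correction itself, going from electronic energy to electronic energy with zero-point energy at B3LYP-D3(BJ)/def2-SVP in the gas phase moves the barrier, counted from the reactant at its lowest located minimum, by 0.4 kcal/mol, which counts as about the same.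

Enthalpy is the next kind, and here the step has a barrier of 13.1 kcal/mol in enthalpy above the reactant at its lowest located minimum at ωB97M-V/def2-TZVP//B3LYP-D3(BJ)/def2-SVP in the gas phase. Counted as a shift, going from electronic energy to enthalpy at B3LYP-D3(BJ)/def2-SVP in the gas phase lowers the barrier, counted from the reactant at its lowest located minimum, by 1.1 kcal/mol.

Free energy comes next, and the step has a barrier of 15.4 kcal/mol in free energy (harmonic, 1 atm) above the reactant at its lowest located minimum at ωB97M-V/def2-TZVP//B3LYP-D3(BJ)/def2-SVP in the gas phase. Counted as a shift, going from electronic energy to free energy (harmonic, 1 atm) at B3LYP-D3(BJ)/def2-SVP in the gas phase raises the barrier, counted from the reactant at its lowest located minimum, by 1.2 kcal/mol.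

With the treatment of the low modes changed, the step has a barrier of 14.7 kcal/mol in free energy (low modes after Grimme, 1 atm) above the reactant at its lowest located minimum at ωB97M-V/def2-TZVP//B3LYP-D3(BJ)/def2-SVP in the gas phase.

The standard state is the remaining choice. Passing to the other one, the step has a barrier of 15.4 kcal/mol in free energy (harmonic, 1 M) above the reactant at its lowest located minimum at ωB97M-V/def2-TZVP//B3LYP-D3(BJ)/def2-SVP in the gas phase, and with the low modes treated as just before it has a barrier of 14.7 kcal/mol in free energy (low modes after Grimme, 1 M) above the reactant at its lowest located minimum at ωB97M-V/def2-TZVP//B3LYP-D3(BJ)/def2-SVP in the gas phase.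

From where is the barrier counted? Up to this point the zero has been the reactant at its lowest located minimum. The path of this step starts from a minimum of its own. From that starting point the step has a barrier of 13.7 kcal/mol in electronic energy above the minimum at the reactant end of the path at ωB97M-V/def2-TZVP//B3LYP-D3(BJ)/def2-SVP in the gas phase.

Where does the step lead? The step ends with a -49.9 kcal/mol reaction energy in electronic energy between the minima at the two ends of the path at ωB97M-V/def2-TZVP//B3LYP-D3(BJ)/def2-SVP in the gas phase. The path also shows a -39.1 kcal/mol reaction energy in electronic energy between the minima at the two ends of the path at B3LYP-D3(BJ)/def2-SVP in the gas phase.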